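Start with the groups around the reacting atoms, as you can read them off this reaction: `COC(OC)/[C:5](=[CH:6]/[CH:2]=[N:9]/C)[CH3:7]>>COC(OC)[C:5](/[CH:6]=[CH:2]\[NH:9]C)=[CH2:7]`. What sits where on the left? C7 is a methyl carbon attached to C5, and H7 is one of its three hydrogens. C5 also carries a carbon with two methoxy groups, and a double bond joins C5 to C6. C6 and C2 each bear one hydrogen, C2 is double-bonded to N9, and N9 carries a methyl group. Three atoms, C5, C6 and C2, lie between C7 and N9. As drawn, from left to right, this step is a [1,5] sigmatropic shift of hydrogen from a methyl group, cis to the imine carbon and facing the lone pair of nitrogen, to the nitrogen of a 1-azadiene, giving a dienamine. Which bonds must change? H7-C7 breaks and H7-N9 forms. And what about the chain between those two ends? C7-C5 rises to a double bond, C5-C6 drops to a single bond, C6-C2 rises to a double bond, and C2-N9 drops to a single bond. What do you have on the right? You have a methylene end at C7, and N9 now bears the former H7 beside its methyl group. Gas phase, electronic energies, barriers from the reactant at its lowest located minimum; the geometries come from B3LYP-D3(BJ)/def2-SVP. +0.8 kcal/mol: by so much this step's barrier moves from M06-2X/def2-TZVP, 30.4 kcal/mol, to ωB97M-V/def2-TZVP, 31.2 kcal/mol. The median move among 193 steps of its class computed alike is +0.5 kcal/mol; the middle eight tenths reach from +0.2 kcal/mol to +0.8 kcal/mol: this step lies at the upper edge of that span. For a next step computed alike expect the barrier at ωB97M-V/def2-TZVP within 0.3 kcal/mol of its barrier at M06-2X/def2-TZVP plus the class's median: no fewer than eight of ten counted steps lay within the allowance. Left as they are, this step's two barriers are 0.8 kcal/mol apart; counting the median in, the sum is 30.9 kcal/mol, the distance 0.3 kcal/mol: within the allowance. The 193 steps counted include this step.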